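In `CC(=O)[C:8]#[N+:3][O-:9]` an acetyl group sits on C8, which is joined through N3 to the formally negative O9. In `CN(C)/[CH:5]=[CH:2]/C#N` a dimethylamino group stands on C5 and a cyano group on C2. The product `CC(=O)[C:8]1=[N:3][O:9][C@H:2](C#N)[C@H:5]1N(C)C` holds a ring of five atoms as drawn. Two bonds form, C8-C5 and O9-C2. C5-C2 drops to a single bond, and C8-N3 drops to a double bond.

The forecaster reasoned that the acetyl group makes C8 the electrophilic end of its molecule and O9 the nucleophilic end. It mistakenly reasoned that the dimethylamino group makes C5 the electron-rich end of the alkene and that the cyano group makes C2 the electron-poor end, when in fact these groups make C2 electron-rich and C5 electron-poor. To the forecaster, on that mistaken premise, the two new bonds would pair matching charges. The barrier was expected to lie below that of an unactivated alkene, though the forecaster thought that the loss of conjugation in the alkene would give some of this back. For the reaction energy the forecaster argued that trading pi bonds for two sigma bonds should release much energy. It reasoned that breaking the conjugation between the amino and cyano groups would cost something, while the acetyl group was expected to stay conjugated with the ring's double bond.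

An energy needs a convention: what follows is electronic energy at ωB97M-V/def2-TZVP on geometries from B3LYP-D3(BJ)/def2-SVP in the gas phase wherever nothing else is named, with each barrier counted from the separated molecules. For the saddle point, where the reacting atoms form a ring of five, the calculation finds a 17.1 kcal/mol barrier in electronic energy above the separated molecules at ωB97M-V/def2-TZVP//B3LYP-D3(BJ)/def2-SVP in the gas phase. The blind forecast of 9.0 kcal/mol for the barrier in electronic energy above the separated molecules at ωB97M-V/def2-TZVP//B3LYP-D3(BJ)/def2-SVP in the gas phase came out 8.1 kcal/mol too low. Across the whole step there is a -37.3 kcal/mol reaction energy in electronic energy between the separate, relaxed molecules of the two sides at ωB97M-V/def2-TZVP//B3LYP-D3(BJ)/def2-SVP in the gas phase. On this quantity, the blind forecast of -42.0 kcal/mol for the reaction energy in electronic energy between the separate, relaxed molecules of the two sides at ωB97M-V/def2-TZVP//B3LYP-D3(BJ)/def2-SVP in the gas phase came out 4.7 kcal/mol too low.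

The same saddle point carries other figures once the kind of energy changes. With vibrations in their ground state included, going from electronic energy to electronic energy with zero-point energy at B3LYP-D3(BJ)/def2-SVP in the gas phase moves the barrier, counted from the separated molecules, by 0.5 kcal/mol, which counts as about the same. Going from electronic energy to enthalpy at B3LYP-D3(BJ)/def2-SVP in the gas phase moves the barrier, counted from the separated molecules, by 0.1 kcal/mol, which counts as about the same. The free energy of activation is the difference in free energy between the transition state and the chosen starting point, the quantity that enters the rate constant in transition state theory. Here going from electronic energy to free energy (harmonic, 1 atm) at B3LYP-D3(BJ)/def2-SVP in the gas phase raises the barrier, counted from the separated molecules, by 13.9 kcal/mol, and the outcome is a 31.0 kcal/mol barrier in free energy (harmonic, 1 atm) above the separated molecules at ωB97M-V/def2-TZVP//B3LYP-D3(BJ)/def2-SVP in the gas phase. Treating the low modes after Grimme yields a 31.6 kcal/mol barrier in free energy (low modes after Grimme, 1 atm) above the separated molecules at ωB97M-V/def2-TZVP//B3LYP-D3(BJ)/def2-SVP in the gas phase. Changing the standard state of the harmonic value leaves a 29.1 kcal/mol barrier in free energy (harmonic, 1 M) above the separated molecules at ωB97M-V/def2-TZVP//B3LYP-D3(BJ)/def2-SVP in the gas phase.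

The other choice is the starting point of the count. The two partners form a complex on the way to the saddle point, and from it the climb is a 26.8 kcal/mol barrier in electronic energy above the complex of the two partners at ωB97M-V/def2-TZVP//B3LYP-D3(BJ)/def2-SVP in the gas phase. In free energy the corresponding figure is a 27.9 kcal/mol barrier in free energy (harmonic, 1 atm) above the complex of the two partners at ωB97M-V/def2-TZVP//B3LYP-D3(BJ)/def2-SVP in the gas phase. At the level of the geometries, counted from the complex of the two partners the barrier in electronic energy at B3LYP-D3(BJ)/def2-SVP in the gas phase is 12.7 kcal/mol higher than counted from the separated molecules. One caution: in a basis of this size each partner borrows the other's basis functions once the two are close, which lowers the complex and the transition state by a few kcal/mol against the separated molecules (basis-set superposition).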